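Study notes. What the forecaster had: the structures, the bonds that change, the level and the medium. It had no number from the calculation. The reaction as drawn: `COC(=O)[C:3]#[N+:7][N-:1]C.C[C:2]#[C:4]CO>>COC(=O)[c:3]1[n:7][n:1](C)[c:4](CO)[c:2]1C`

The step drawn here, read from left to right, is a 1,3-dipolar cycloaddition of a nitrile imine to an alkyne. Partner A is `C[N-:1][N+:7]#[C:3]C(=O)OC`, which bears N1, C3 and N7, and partner B is `C[C:2]#[C:4]CO`, which bears C2 and C4.

Reading the drawing first: C3 carries the ester group and N1 carries a methyl group. On the other molecule, C2 carries a methyl group and C4 carries the hydroxymethyl group. The new bonds are C3-C2 and N1-C4. The product is drawn with a five-membered ring.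

The forecaster reasoned that the ester group should withdraw density and make C3 the electrophilic end of the dipole. It reasoned that the methyl group on N1 should push density toward C3, and that the dipole should lead with its carbon end. The forecaster thought that the methyl group on C2 should make C2 the more nucleophilic alkyne carbon, which is probably mistaken, since a methyl group usually pushes density toward the far carbon, here C4. The forecaster expected N1-C4 to be the longer of the two forming bonds at the saddle point. The forecaster argued that a strongly downhill reaction should put the saddle point early on the path.

For the barrier, the forecaster reasoned that the ester group should lower the empty orbital of the dipole, and that this orbital should suit the alkyne reasonably well. It also thought that substituents on both alkyne carbons should add cost. The forecaster concluded with a single figure for the barrier from these two pulls.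

Now the calculation. Here the level is M06-2X/def2-TZVP//B3LYP-D3(BJ)/def2-SVP in the gas phase, energies are told in enthalpy and a barrier is measured from the separated molecules, save where something else is named. The calculation finds a barrier of 9.3 kcal/mol above the separated molecules, in enthalpy at M06-2X/def2-TZVP//B3LYP-D3(BJ)/def2-SVP in the gas phase. The blind forecast of 14.0 kcal/mol for the barrier in enthalpy above the separated molecules at M06-2X/def2-TZVP//B3LYP-D3(BJ)/def2-SVP in the gas phase was 4.7 kcal/mol too high.

For the whole step, the computed result is a reaction energy that comes to -107.5 kcal/mol between the separate, relaxed molecules of the two sides, in enthalpy at M06-2X/def2-TZVP//B3LYP-D3(BJ)/def2-SVP in the gas phase.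

Next, the orbitals across the two partners: the gap from the HOMO of partner A to the LUMO of partner B at B3LYP-D3(BJ)/def2-SVP, 7.2 eV, is larger than the gap from the HOMO of partner B to the LUMO of partner A at B3LYP-D3(BJ)/def2-SVP, 5.7 eV. Then the cost of distortion: the electronic distortion energy of partner B at B3LYP-D3(BJ)/def2-SVP in the gas phase, 8.2 kcal/mol, is smaller than that of partner A, 13.1 kcal/mol. Against that cost stands an electronic interaction energy of -20.8 kcal/mol between the two distorted partners at the transition state at B3LYP-D3(BJ)/def2-SVP in the gas phase.

On to the geometry of the forming bonds. The optimised structure has a C3-C2 distance of 2.26 Å at the transition state. The forecast of 2.20 Å for C3-C2 was 0.06 Å too short, which counts as a hit.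

The second forming bond comes in at an N1-C4 distance of 2.54 Å. The forecast of 2.40 Å for N1-C4 was 0.14 Å too short, which counts as a hit.

The finished ring has a C3-C2 distance of 1.43 Å at the product end of the path and an N1-C4 distance of 1.38 Å.

Last question: where on the path does the transition state sit? The bond orders are of Wiberg's kind, in the IAO basis and the charges are IAO charges, at B3LYP-D3(BJ)/def2-SVP. The computed structure has a C3-C2 bond order of 0.25 at the transition state and an N1-C4 bond order of 0.16. The two bonds of the old multiple links stand at a C3-N7 bond order of 1.98 and a C2-C4 bond order of 2.54. C3-C2 has covered 20% of the way to its product bond order, and N1-C4 has covered 13% of the way to its product bond order. The two forming bonds have made 16% of their change in bond order on average. The path runs in one stage. The blind forecast that the transition state would be early holds: the transition state is early.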